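Which bonds have to be made and broken in `Fc1cc(F)cc(/[N:3]=[CH:5]/[CH:7]=[N+:6]=[N-:4])c1>>Fc1cc(F)cc(-[n:3]2[n:4][n:6][cH:7][cH:5]2)c1`? As drawn, from left to right, this step is a ring closure of an alpha-diazoimine to a 1,2,3-triazole. The left side is an open chain on a difluorophenyl ring: N3 is the imine nitrogen, double-bonded to C5; C5 is singly bonded to C7; and C7 carries the diazo group, with N6 as its inner nitrogen and N4 as its terminal one. N6 bears a formal positive charge and N4 a formal negative charge. The one new bond is N3-N4, which joins the imine nitrogen to the terminal nitrogen. No link between two atoms is gone on the product side. The right side is a five-membered ring of three adjacent nitrogen atoms and two carbon atoms, with no formal charges drawn. In a drawing with localised bonds, N3-C5 and N6-C7 drop to single bonds and C5-C7 rises to a double bond. N3 bears the difluorophenyl group, whose two fluorine atoms stand meta to the ring carbon attached to N3. C5 and C7 carry one hydrogen each, and N4 and N6 carry none. Reaction energies are differences between the reactant and the product, each at its lowest located minimum; electronic energies in the gas phase are used throughout; one set of geometries, optimised at B3LYP-D3(BJ)/def2-SVP, serves both levels. This step's reaction energy is -16.8 kcal/mol at B3LYP-D3(BJ)/def2-SVP and -14.2 kcal/mol at B3LYP-D3(BJ)/def2-TZVP: a shift of +2.6 kcal/mol. Over 92 counted steps of this class, the shift has a median of +2.3 kcal/mol, eight of ten from +1.9 kcal/mol to +2.8 kcal/mol; this step, one of those counted, lies inside that span. For a further step of this class, add 2.3 kcal/mol to its reaction energy at B3LYP-D3(BJ)/def2-SVP to estimate the one at B3LYP-D3(BJ)/def2-TZVP, with a margin of 0.5 kcal/mol, as far as that span reaches from the median; that margin is on the change of level alone. This step by the rule: -16.8 kcal/mol plus 2.3 kcal/mol comes to -14.5 kcal/mol, against -14.2 kcal/mol at B3LYP-D3(BJ)/def2-TZVP; the difference, 0.3 kcal/mol, is inside the margin.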